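Which bonds change, and between which named atoms, when the alcohol and the imine of this reaction meet?

Drawn in full, the reaction is `C[C@@H:8](c1ccoc1)[OH:7].C/[CH:3]=[N:2]/C>>C[C:8](c1ccoc1)=[O:7].C[CH2:3][NH:2]C`.

As drawn, from left to right, this step is an uncatalysed transfer of two hydrogens from an alcohol to an imine.

In the alcohol `C[C@H:8]([OH:7])c1ccoc1`, C8 is a stereocentre with four different groups: a methyl group, a furan ring, the hydroxyl oxygen O7, and the hydrogen H8. O7 carries the hydrogen H7, so the two hydrogens that leave stand on neighbouring atoms, one on carbon and one on oxygen. The furan is a ring of five atoms, four carbons and one oxygen. The carbon that links this ring to the rest of the alcohol has no bond to the ring oxygen.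

In the imine `C/[CH:3]=[N:2]/C`, C3 and N2 are joined by a double bond. C3 carries a methyl group and one hydrogen, and N2 carries a methyl group and no hydrogen. The two atoms that receive the hydrogens are therefore neighbours as well, one carbon and one nitrogen.

The hydrogen on carbon passes to carbon: H8-C8 breaks and H8-C3 forms. The hydrogen on oxygen passes to nitrogen: O7-H7 breaks and H7-N2 forms. C8-O7 rises to a double bond, and C3-N2 drops to a single bond. No bond of the furan ring or of the methyl groups stands among those that change.

The products are the ketone `C[C:8](=[O:7])c1ccoc1`, in which C8 is a stereocentre no longer, and the secondary amine `C[CH2:3][NH:2]C`, in which C3 now bears two hydrogens and N2 bears one.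

Counted from the separated molecules; in this class two molecules meet at the saddle point; all at B3LYP-D3(BJ)/def2-SVP in the gas phase, the geometries and harmonic frequencies too.

Added here is the change in zero-point energy, the energy that a molecule's vibrations keep even at absolute zero.

A correction of -2.0 kcal/mol leads from 16.4 kcal/mol in electronic energy to 14.4 kcal/mol with zero-point energy.

Over 76 counted reactions of the class: a median of -1.3 kcal/mol, -2.0 kcal/mol to -0.7 kcal/mol for four in five.

Taking 1.3 kcal/mol off the electronic barrier of each of these reactions gave the one with zero-point energy to within 0.7 kcal/mol in at least four cases in five: the margin to keep.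

For this reaction the median correction gives 15.1 kcal/mol, the computed barrier 14.4 kcal/mol: a gap of 0.7 kcal/mol, inside the margin. B3LYP-D3(BJ)/def2-SVP puts this step's electronic barrier too low: on the same geometries ωB97M-V/def2-TZVP gives 26.9 kcal/mol.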